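`c1ccc([C:6](CCn2nnnc2-c2cccnc2)=[O:7])cc1.[IrH+:4]<-1<-2<-3<-4<-5([N:3](CC[NH2:1]1)S(=O)(c1ccc(cc1)C)=O)<-[c-]1([c]5(C)[c]4(C)[c]3([c]12C)C)C`

We begin at the metal, with what sits around Ir4, and we put the whole step on the board: `c1ccc([C:6](CCn2nnnc2-c2cccnc2)=[O:7])cc1.[IrH+:4]<-1<-2<-3<-4<-5([N:3](CC[NH2:1]1)S(=O)(c1ccc(cc1)C)=O)<-[c-]1([c]5(C)[c]4(C)[c]3([c]12C)C)C>>c1ccc([C@@H:6](CCn2nnnc2-c2cccnc2)[OH:7])cc1.[Ir+:4]<-1<-2<-3<-45(<-[c]6(C)[c]4([c-]1([c]3([c]26C)C)C)C)[NH:1]CC[N:3]5S(=O)(=O)c1ccc(C)cc1`. At the start Ir4 bears pentamethylcyclopentadienyl and a tosylated ethylenediamine. The ring of five carbons holds the metal side-on, while N1 and N3 form a five-membered ring with Ir4 through their two-carbon bridge. H4 sits on the metal itself and H1 on N1, and the sulfur of the sulfonyl group sits on N3. The charges drawn on the metal and on its ring cancel, and the complex is neutral. The partner is a ketone: C6 bears a phenyl ring and a two-carbon chain that ends on a tetrazole ring, which in turn carries a pyridine ring. The step is the reduction of a carbonyl group by an iridium hydride and the amine bound beside it. In the drawing C6-H4 and O7-H1 form while Ir4-H4 and N1-H1 break. OrbMol v2 (a neural network potential) supplied both energies and geometries.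

The board leaves us some questions. Do the partners stay together or drift apart at either end of the step? At the start and at the end the two drawn molecules lie together as one complex. How do they sit against one another? In the arrangement computed, the aromatic ring on C6 faces the ring ligand of Ir4. Do H4 and H1 travel together, or does one lead? The hydride still bridges metal and carbon at the transition state, nearer to carbon, while the proton is on the move.

We follow H4 first. Ir4-H4 is 1.60 Å at the start and 1.94 Å in the transition structure, and at the transition state C6-H4 is 1.26 Å, at the end 1.10 Å. The angle Ir4-H4-C6 measures 154° in the transition state. Then we turn to H1. N1-H1 passes from 1.02 Å at the start to 1.11 Å at the saddle point, and at the end O7-H1 reads 0.98 Å. No length is given for O7-H1 at the saddle point, where the method is less certain. At the saddle point the angle N1-H1-O7 comes to 166°. What happens to the carbonyl unit along the way? O7-C6 goes from 1.22 Å at the start to 1.32 Å at the saddle point and to 1.41 Å at the end. In the end form N1 keeps one hydrogen and the metal stays on both nitrogens, and we ask how those contacts respond. Ir4-N1 is 2.15 Å at the start, 2.11 Å in the transition state and 1.99 Å at the end, and Ir4-N3 is 2.08 Å at the saddle, against 2.12 Å at the start and 2.02 Å at the end.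

Now we turn to the energies. OrbMol v2 imitates ωB97M-V/def2-TZVPD, and a small network taught at that level on similar steps corrected its electronic energies. Zero-point energy is not part of the electronic energies, and a hydrogen moves in this step. The zero is the starting form, in gas-phase electronic energy. The step costs a barrier of 18.7 kcal/mol. The start is one located arrangement of the partners, in one conformer, which need not be the lowest. Counted from the start, the final form is 3.6 kcal/mol higher, and the final form carries a barrier that comes to 15.1 kcal/mol for the way back. The remaining steps of the cycle were not computed.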